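`O=[N+]([O-])c1cccc([C@H:5]2[CH:7]=[CH:8][CH2:1][S@:2](=O)[O:4]2)c1`

C5 carries one hydrogen and an aryl ring with a nitro group meta to the point of attachment, and it is bonded to the ring oxygen O4 and to the alkene carbon C7. C7 and C8 are the two alkene carbons, each with one hydrogen. C1 is a methylene end, bonded to C8 and to S2. S2 bears one exocyclic oxygen, drawn double-bonded, besides its ring bonds to C1 and O4. Walking round the ring gives six members: C5, C7, C8, C1, S2, O4. C5 and S2 are both drawn as stereocentres.

The reaction as drawn: `O=[N+]([O-])c1cccc([C@H:5]2[CH:7]=[CH:8][CH2:1][S@:2](=O)[O:4]2)c1>>O=[N+]([O-])c1cccc(/[CH:5]=[CH:7]/[CH:8]=[CH2:1])c1.O=[S:2]=[O:4]`

On the right stand a diene and sulfur dioxide, and the nitroaryl ring comes through untouched. Now the bookkeeping. Two bonds break, C1-S2 and C5-O4. That cuts S2 out of the carbon skeleton, and it leaves with O4 and its exocyclic oxygen, so the small fragment is one sulfur with two oxygens. C5, C7, C8 and C1 stay linked as a chain of four carbons. In that chain C8-C7 drops to a single bond, while C1-C8 rises to a double bond and C7-C5 rises to a double bond, so the one alkene in the middle of the chain gives way to two, one at each end. O4-S2 rises to a double bond, and S2 then has two double bonds to oxygen. The diene is drawn trans across C7-C5, with the aryl ring on C5 and a vinyl group on C7. Read from right to left, the equation is the diene and sulfur dioxide closing the ring. In the calculation the reacting atoms at the transition state form a ring of six atoms, and the shape is exo. How high is the pass through that saddle point?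

Each number in a solvent rests on single points at the gas-phase geometries, in electronic energy at B3LYP-D3(BJ)/def2-SVP, and is set against the gas phase; the barrier is counted from the minimum at the reactant end of the path; up to 0.5 kcal/mol counts as about the same. The calculation gives a barrier of 15.9 kcal/mol in the gas phase. In acetonitrile the conductor-like model leaves the barrier unchanged to the tenth of a kcal/mol and SMD leaves it unchanged to the tenth of a kcal/mol: both count as about the same as in the gas phase. In toluene the conductor-like model leaves the barrier unchanged to the tenth of a kcal/mol and SMD raises it by 0.1 kcal/mol: both count as about the same as in the gas phase. Acetonitrile and toluene leave the barrier about where the other does, 0.0 kcal/mol apart, both in the conductor-like model. Charges are IAO charges. The labelled atoms are, as drawn, the carbons C1, C5, C7 and C8, the sulfur S2 and the ring oxygen O4, and at them C1-S2 and C5-O4 break, C1-C8, C7-C5 and O4-S2 each rise to a double bond, and C8-C7 drops to a single bond. Signs aside, the labelled atoms bear about as much charge at the transition state as at the reactant end of the path. Of every 100 steps computed alike whose labelled atoms bear about as much charge, signs aside, at the transition state, acetonitrile in the conductor-like model lowers the barrier in 46, leaves it about the same in 36 and raises it in 18: this step is one of the 36 with about the same barrier; in SMD acetonitrile leaves this step's barrier about the same.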